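`O=[C:3]1[CH:9]=[C:6](c2ccoc2)[C@@H:7]1Cl`

The reactant is a four-membered ring of carbon atoms. C3 carries the carbonyl oxygen. C7, its neighbour on one side, carries a chlorine and a hydrogen and is the one stereocentre of the molecule. C9, its neighbour on the other side, carries only a hydrogen and is joined by a double bond to C6. C6 carries a furyl ring and closes the circuit through its bond to C7.

Which bonds does the drawing change? The reaction as drawn runs `O=[C:3]1[CH:9]=[C:6](c2ccoc2)[C@@H:7]1Cl>>O=[C:3]=[CH:9]/[C:6](c1ccoc1)=[CH:7]\Cl`. As drawn, from left to right, this step is an electrocyclic ring opening of a cyclobutenone to a vinylketene. On the right of the arrow the ring is gone. C3-C7 breaks. C3-C9 rises to a double bond, and C3 now stands between that carbon and its oxygen as the centre of the ketene. C6-C7 rises to a double bond, and C7 keeps its chlorine. C9-C6 drops to a single bond. The furyl ring stays on C6 and has no bond on the list of those that change.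

What would one expect from these structures? The forecaster reasoned that the lone pairs of the chlorine on C7 would ease the opening. It thought that the furyl ring on C6 would conjugate with the forming pi system and pull the barrier down somewhat further. The forecaster assumed that the cost of twisting a ring bond open would stand against both. The forecaster reasoned that the overall reaction would be close to thermoneutral, so that the transition state would be central. It reasoned as well that all the bond changes were coupled through one cyclic array of orbitals, so the path should run in one stage over one transition state.

What does the climb look like in the molecule? Some conventions come in here. What follows is electronic energy at B3LYP-D3(BJ)/def2-SVP in the gas phase wherever nothing else is named, with each barrier counted from the minimum at the reactant end of the path. For the bonds, the bond orders are of Wiberg's kind, in the IAO basis and the charges are IAO charges. The bond to follow is the ring bond that has to open, C3-C7. On the way up, the calculation has this: 26% into the stretch of the path in which the bonds change, the electronic energy at B3LYP-D3(BJ)/def2-SVP in the gas phase stands at 23.4 kcal/mol above the minimum at the reactant end of the path; C3-C7 is 1.88 Å long (bond order 0.70).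

Where on the path does the saddle point lie? Again the breaking ring bond is the measure to take. C3-C7 reaches half of its change at 49% of the stretch of the path in which the bonds change. For the saddle point itself, the transition state comes at 57% of that stretch. The blind forecast that the transition state would be central does not hold: judged by how far the bond changes have come, the transition state is late.

How high is that saddle point? The calculation arrives there with a barrier in electronic energy above the minimum at the reactant end of the path at B3LYP-D3(BJ)/def2-SVP in the gas phase that comes to 32.5 kcal/mol. Beside it stands a barrier in electronic energy above the minimum at the reactant end of the path at ωB97M-V/def2-TZVP//B3LYP-D3(BJ)/def2-SVP in the gas phase that comes to 34.5 kcal/mol. On the height of the climb, the blind forecast of 27.0 kcal/mol for the barrier in electronic energy above the minimum at the reactant end of the path at B3LYP-D3(BJ)/def2-SVP in the gas phase lies 5.5 kcal/mol under the calculated value.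

In how many stages does the path run? The blind forecast that the path would run in one stage holds: along the path the bonds change in one stage.

What remains of the ring bond beyond the saddle point? The last point to look at lies near the close of the stretch in which the bonds change. There the computed path shows this: 94% into the stretch of the path in which the bonds change, the electronic energy at B3LYP-D3(BJ)/def2-SVP in the gas phase stands at 22.7 kcal/mol above the minimum at the reactant end of the path; C3-C7 is 2.50 Å long (bond order 0.12). The point at 94% of that stretch is not the path's end: its energy stands 23.7 kcal/mol above the minimum at the product end of the path. The step as a whole has a reaction energy of -1.0 kcal/mol in electronic energy between the minima at the two ends of the path at B3LYP-D3(BJ)/def2-SVP in the gas phase.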